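Here is the step with its reacting atoms labelled, and you can read it group by group: `C/C(N)=[C:3](O)/[C:2](=[CH:5]\C)[NH2:7]>>C/C(N)=[C:3](\O)[CH:5](C)[C-:2]=[NH2+:7]`.

The class of this step gathers steps that start from one molecule, drawn from a public data set and recomputed at one level, in each of which, as here, a carbon-carbon bond forms, a carbon-carbon bond breaks, a carbon-nitrogen single bond becomes a double bond and a carbon-carbon double bond becomes a single bond. The sorting looks at the changing bonds and at which of them share an atom, at nothing beyond in the molecule; the members hold up to 10 non-hydrogen atoms.

What sits on the reacting atoms? The reactant is a neutral chain of six carbons with two carbon-carbon double bonds, one at C3 and one at C2, and a single bond joins C3 to C2. C3 carries a hydroxyl group, and its double bond runs to an unlabelled carbon that holds an amino group and a methyl group. C2 carries N7, a second amino group, and its double bond runs to C5. And C5? It holds one hydrogen and a methyl group.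

Which bonds change? C3-C5 forms and C3-C2 breaks. C2-N7 rises to a double bond, and C2-C5 drops to a single bond. At the saddle point C2, C3 and C5 form a three-membered ring, with N7 outside it.

What is new in the product? C5 is now a saturated carbon, bound to C3, C2, its methyl group and its hydrogen. C2 has no hydrogen, is bound to C5 and N7 alone, and bears a formal negative charge. N7 keeps two hydrogens and bears a formal positive charge.

Measured from the minimum at the reactant end of the path, the two barriers share one level, B3LYP-D3(BJ)/def2-SVP, which also gave geometries and harmonic frequencies; the gas counts as ideal, 1 atm, 298.15 K; in this class one molecule passes through the saddle point. The Gibbs free energy of activation is the electronic barrier plus the changes in zero-point energy and thermal enthalpy, plus the entropy term, which is minus the temperature times the change in entropy. A correction of -1.1 kcal/mol leads from this step's barrier of 61.2 kcal/mol in electronic energy to 60.1 kcal/mol in free energy. In the 110 steps counted for this class the median correction is -1.6 kcal/mol, four in five from -2.5 kcal/mol to -0.8 kcal/mol; this step's correction lies inside that range. The rule to carry over: electronic barrier less 1.6 kcal/mol gives the barrier in free energy, within 0.9 kcal/mol for at least four in five counted steps. Tried on this step: 61.2 kcal/mol with 1.6 kcal/mol taken off comes to 59.6 kcal/mol; the calculation gives 60.1 kcal/mol: 0.5 kcal/mol off, inside the margin.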